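What happens to the barrier of this step when the calculation changes, and what should I allow for on a next step like it?

Start with the groups in the drawing: `N[CH:1]([NH2:6])[CH:7](O)[CH:2]=[CH2:8]>>O/[CH:7]=[CH:2]/[CH3:8].[H]/[N:6]=[CH:1]\N`. C1 bears an amino group and the nitrogen N6, and N6 carries the hydrogen H6. C7, the neighbour of C1, bears a hydroxyl group, and C2, the neighbour of C7, is joined to the terminal methylene carbon C8 by a double bond.

What changes in this step is this: a carbon-hydrogen bond forms, a carbon-carbon bond breaks, a hydrogen-nitrogen bond breaks, a carbon-carbon single bond becomes a double bond, a carbon-nitrogen single bond becomes a double bond and a carbon-carbon double bond becomes a single bond; the class of this step holds steps that start from one molecule, taken from two public data sets and computed anew, that share one pattern of such changes with it. The class takes in which changing bonds share an atom and leaves out all else in a structure; in size the members go up to 10 non-hydrogen atoms.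

The reactant is one open chain of four carbons, with no ring in it. H6 passes from nitrogen to carbon: N6-H6 breaks and C8-H6 forms. C7-C1 breaks, and the chain comes apart there. C1-N6 rises to a double bond, C7-C2 rises to a double bond, and C2-C8 drops to a single bond. At the transition state the reacting atoms H6, N6, C1, C7, C2 and C8 form a ring of six atoms. Two molecules come out of the step. One, `[CH3:8]/[CH:2]=[CH:7]/O`, is an enol, in which C8 now bears three hydrogens. The other, `[H]/[N:6]=[CH:1]\N`, is formamidine, in which N6 now bears one hydrogen.

Barriers from the minimum at the reactant end of the path, in electronic energy, in the gas phase, on geometries optimised at B3LYP-D3(BJ)/def2-SVP. From B3LYP/def2-SVP to B3LYP-D3(BJ)/def2-SVP this step's barrier goes from 32.8 kcal/mol to 32.0 kcal/mol: by -0.8 kcal/mol. The class's own record, 62 steps computed alike: a median move of -0.8 kcal/mol, eight of ten from -1.5 kcal/mol to -0.2 kcal/mol: this step lies inside that span. Add the class's median to a barrier at B3LYP/def2-SVP: in eight of ten or more of these steps the sum lay within 0.7 kcal/mol of the barrier at B3LYP-D3(BJ)/def2-SVP; on a next step of the class allow for as much. For this step the sum of 32.8 kcal/mol and the median is 32.0 kcal/mol; the barrier at B3LYP-D3(BJ)/def2-SVP is 32.0 kcal/mol, 0.0 kcal/mol away, within the allowance; without the median the distance is 0.8 kcal/mol. This step is itself among the 62 steps counted. B3LYP-D3(BJ)/def2-SVP puts this step's barrier too low: on the same geometries ωB97M-V/def2-TZVP gives 44.7 kcal/mol.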